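The step is drawn as `CC(C)(C)[C:2](=[O:7])[N-:6][N+:1]#[C:5]c1cc(F)cc(F)c1>>CC(C)(C)[c:2]1[o:7][c:5](-c2cc(F)cc(F)c2)[n:1][n:6]1`. On the left, C2 carries a tert-butyl group and the carbonyl oxygen O7, and it is also bonded to N6, which bears the formal negative charge. N6 is bonded to N1, which bears the formal positive charge. N1 is joined by a triple bond to C5, and C5 carries a phenyl ring with a fluorine atom at each of its two meta positions. O7 and C5 stand at the two ends of this chain, and the drawing joins them: C5-O7 forms. The drawn product holds a five-membered ring of two carbon atoms, two nitrogen atoms and one oxygen atom. In that ring, O7 stands between C2 and C5, and the two nitrogen atoms stand next to each other. The tert-butyl group stays on C2 and the fluorinated ring stays on C5. As drawn, C2-O7 drops to a single bond, N1-C5 drops to a double bond and N6-C2 rises to a double bond.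

The step drawn here, read from left to right, is a ring closure of an N-acyl nitrile imine to a 1,3,4-oxadiazole.

How high is the saddle point on the way to this ring? From which point is that height counted, and how far does the number move when the level of theory or the medium changes? Unless something else is named, an energy here is an electronic energy at ωB97M-V/def2-TZVP on geometries from B3LYP-D3(BJ)/def2-SVP in the gas phase and a barrier is counted from the reactant at its lowest located minimum. For the ring closure, the calculation gives a barrier that comes to 4.6 kcal/mol above the reactant at its lowest located minimum, in electronic energy at ωB97M-V/def2-TZVP//B3LYP-D3(BJ)/def2-SVP in the gas phase.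

The left side of the drawing holds one molecule, so the count involves no pair of partners. The path has a starting point of its own, though, in the minimum at its reactant end. Counted from there, the closure has a barrier that comes to 4.6 kcal/mol above the minimum at the reactant end of the path, in electronic energy at ωB97M-V/def2-TZVP//B3LYP-D3(BJ)/def2-SVP in the gas phase.

What happens when the level of theory changes and the structures stay as they are? Keeping the structures of the saddle point and of the minima on both sides as B3LYP-D3(BJ)/def2-SVP gave them, the barrier in electronic energy above the reactant at its lowest located minimum in the gas phase is 6.2 kcal/mol at B3LYP-D3(BJ)/def2-SVP, 4.3 kcal/mol at B3LYP-D3(BJ)/6-31G(d), 7.2 kcal/mol at M06-2X/6-311+G(d,p), 6.7 kcal/mol at PBE0-D3(BJ)/def2-SVP and 4.6 kcal/mol at ωB97M-V/def2-TZVP. Each of these values can be read against the level that produced the geometries. From B3LYP-D3(BJ)/def2-SVP to B3LYP-D3(BJ)/6-31G(d)//B3LYP-D3(BJ)/def2-SVP the barrier, counted from the reactant at its lowest located minimum, falls by 1.9 kcal/mol; both barriers are in electronic energy in the gas phase. A further comparison has the same form: from B3LYP-D3(BJ)/def2-SVP to M06-2X/6-311+G(d,p)//B3LYP-D3(BJ)/def2-SVP the barrier, counted from the reactant at its lowest located minimum, moves by 1.0 kcal/mol: the two values count as about the same; both barriers are in electronic energy in the gas phase. The third runs in the same way: from B3LYP-D3(BJ)/def2-SVP to PBE0-D3(BJ)/def2-SVP//B3LYP-D3(BJ)/def2-SVP the barrier, counted from the reactant at its lowest located minimum, moves by 0.5 kcal/mol: the two values count as about the same; both barriers are in electronic energy in the gas phase.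

Last comes the medium. The barrier, counted from the reactant at its lowest located minimum, rises by 1.4 kcal/mol on the way from the gas phase into a conductor-like polarizable continuum model of acetonitrile, at B3LYP-D3(BJ)/def2-SVP, in electronic energy. With the second model of that solvent, the barrier, counted from the reactant at its lowest located minimum, rises by 1.6 kcal/mol on the way from the gas phase into the SMD (solvation model based on density) continuum model of acetonitrile, at B3LYP-D3(BJ)/def2-SVP, in electronic energy. The other solvent also appears with two models. The barrier, counted from the reactant at its lowest located minimum, moves by 0.7 kcal/mol on the way from the gas phase into a conductor-like polarizable continuum model of toluene, at B3LYP-D3(BJ)/def2-SVP, in electronic energy: the two values count as about the same. With its second model, the barrier, counted from the reactant at its lowest located minimum, rises by 1.5 kcal/mol on the way from the gas phase into the SMD (solvation model based on density) continuum model of toluene, at B3LYP-D3(BJ)/def2-SVP, in electronic energy.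

Where does the step lead? The ring closure shows a -33.7 kcal/mol reaction energy between the minima at the two ends of the path, in electronic energy at B3LYP-D3(BJ)/def2-SVP in the gas phase. The path ends with a -43.9 kcal/mol reaction energy between the minima at the two ends of the path, in electronic energy at ωB97M-V/def2-TZVP//B3LYP-D3(BJ)/def2-SVP in the gas phase.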